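Notes to self on the azide plus enal cycloaddition, starting at the reactant end, where the two partners are still two molecules. One is the vinyl azide `C=C[N:5]=[N+:1]=[N-:8]`. Its three nitrogens run in a row: N5 carries the vinyl group, N1 is the middle atom with the formal positive charge, N8 is the terminal atom with the formal negative charge. The other partner is the enal `CC/[CH:7]=[CH:2]/C=O`. C2 is the alkene carbon next to the aldehyde group, C7 is the alkene carbon that bears the ethyl group.

The product is `C=C[N:5]1[N:1]=[N:8][C@H:2](C=O)[C@H:7]1CC`. Reading the two drawings side by side: N5-C7 forms and N8-C2 forms, so a ring closes, made of N5, N1, N8, C2 and C7. That ring as drawn has five members. C7-C2 drops to a single bond. Within the azide, N5-N1 drops to a single bond. N1 keeps a double bond to N8 in the drawing, and the formal charges are gone. The vinyl group, the ethyl group and the aldehyde group stay on their atoms throughout.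

Questions to carry along the path. How high is the top, and where along the bond changes does it lie? How long are the two new bonds there, and what are their bond orders? Do the bond changes come in one stage or in several? What is left to do near the product end?

Conventions, once, so that I do not trip over them later: what follows is electronic energy at B3LYP-D3(BJ)/def2-SVP in the gas phase wherever nothing else is named, with each barrier counted from the complex of the two partners. Also, the bond orders are of Wiberg's kind, in the IAO basis.

At the saddle point the reacting atoms make a ring of five atoms, and the aldehyde's carbonyl group is s-cis to the reacting C7-C2 double bond. The things to look at here are the two gaps between the partners, from the substituted nitrogen to the ethyl-bearing carbon and from the terminal nitrogen to the carbon beside the aldehyde. In the calculation, 46% into the stretch of the path in which the bonds change, the electronic energy at B3LYP-D3(BJ)/def2-SVP in the gas phase stands at 17.7 kcal/mol above the complex of the two partners; N5-C7 is 2.06 Å long (bond order 0.37), N8-C2 is 2.26 Å long (0.30). On the question of place, judged by how far the bond changes have come, the transition state is early. The height of this point is a barrier of 17.7 kcal/mol in electronic energy above the complex of the two partners at B3LYP-D3(BJ)/def2-SVP in the gas phase. On the same geometry, the second method returns a barrier of 21.5 kcal/mol in electronic energy above the complex of the two partners at ωB97M-V/def2-TZVP//B3LYP-D3(BJ)/def2-SVP in the gas phase.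

Next question: the number of stages. For this one, along the path the bonds change in one stage. Each new bond also has its own midpoint on the path. For the bond at the ethyl-bearing carbon, N5-C7 reaches half of its change at 54% of the stretch of the path in which the bonds change. For the bond at the carbon beside the aldehyde, N8-C2 reaches half of its change at 60% of that stretch.

Now to the product end. What to check there is the same pair of distances, with their bond orders, and where the energy stands relative to the starting complex. At the end of the computed path, 99% into the stretch of the path in which the bonds change, the electronic energy at B3LYP-D3(BJ)/def2-SVP in the gas phase stands at 11.7 kcal/mol below the complex of the two partners; N5-C7 is 1.53 Å long (bond order 0.91), N8-C2 is 1.59 Å long (0.91).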